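`C[B:3](C)[C@H:7]1[CH:2]=[CH:4][CH:9]=[C:6]1Br>>C[B:3](C)[C@@H:2]1[CH:7]=[C:6](Br)[CH:9]=[CH:4]1`

`C[B:3](C)[C@H:7]1[CH:2]=[CH:4][CH:9]=[C:6]1c1cccc(Cl)c1>>C[B:3](C)[C@@H:2]1[CH:7]=[C:6](c2cccc(Cl)c2)[CH:9]=[CH:4]1`

One class holds both reactions shown: taken from left to right as drawn, either one is a [1,5]-sigmatropic shift of a boryl group around a cyclopentadiene ring.

The single change between the two reactions is the group on C6: a bromine atom in the bromo member and a 3-chlorophenyl group in the 3-chlorophenyl member. Each left-hand side is one molecule, a substituted cyclopentadiene whose ring runs C7, C2, C4, C9, C6 and closes back to C7. Boron atom B3, with its two methyl groups, stands on C7, the saturated ring carbon. Each right-hand side is again one molecule, an isomer of the left-hand side, in which B3 and its two methyl groups stand on C2, and C2 is the saturated ring carbon. The bond changes are common to both members. The right-hand side has the new bond B3-C2, and B3-C7 is gone. C7-C6 and C4-C9 are single bonds on the left-hand side and double bonds on the right-hand side; C2-C4 and C9-C6 are double bonds on the left-hand side and single bonds on the right-hand side. The changed group sits on C6 on both sides, an atom of C7-C6 and C9-C6. On the left-hand side C6 is directly bonded to C7, which places the group next to an end of the lost bond. On the right-hand side C7 stands between C6 and C2, and two bonds separate C6 from the boron-bearing atom.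

The structures of reactants and products were optimised once, at B3LYP-D3(BJ)/def2-SVP, and their harmonic frequencies come from that level too; which member has the lower, that is the more negative, reaction energy is said only for differences above 1.0 kcal/mol; right-hand side less left-hand side, taken between the reactant and the product, each at its lowest located minimum: that is either member's reaction energy; the four reaction energies are computed at B3LYP-D3(BJ)/def2-SVP for the gas phase; the conditions behind a free energy are an ideal gas at 1 atm for each molecule, and 298.15 K.

The reaction energies in electronic energy are 1.3 kcal/mol (the bromo member) and 2.6 kcal/mol (the 3-chlorophenyl member): the bromo member is lower in reaction energy by 1.3 kcal/mol.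

In free energy the reaction energy of the bromo member is 1.0 kcal/mol and that of the 3-chlorophenyl member 2.3 kcal/mol; the bromo member's reaction energy is the lower of the two, by 1.3 kcal/mol.

Run the 3-chlorophenyl member's reaction forwards and the bromo member's backwards, on paper: the energy of that exchange is the 3-chlorophenyl member's reaction energy less the bromo member's.

The shifts from electronic energy to free energy are -0.3 kcal/mol (the bromo member) and -0.3 kcal/mol (the 3-chlorophenyl member): the difference stays at +1.3 kcal/mol, the same to the tenth.

Within the class (65 counted pairs from 50 reactions), a reaction energy shifts by 0.3 kcal/mol in the median, a difference by 0.3 kcal/mol (sizes only); eight in ten differences change by 0.7 kcal/mol at most; for the 47 pairs that can be ranked in electronic energy, the ranking in free energy is the same in 42, reversed in none and too close to call in 5; that count includes this pair.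

On a further pair from this class, no correction is applied: the difference in electronic energy is taken over in free energy, and eight times out of ten that misses by 0.7 kcal/mol or less; the lower member stays the lower in 42 of 47 pairs that can be ranked; here the difference is no steadier than a single reaction energy, whose median shift is 0.3 kcal/mol against 0.3 kcal/mol; the 0.7 kcal/mol reflects how the differences scatter, not how accurate the harmonic treatment is.

The rule holds exactly here: the difference is the same to the tenth at both settings; in electronic energy as in free energy, the lower reaction energy belongs to the bromo member.

How often such an estimate holds was counted on some computed cases of the class; for further cases it may hold less often.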